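The bonds to be made and changed in `C[Si](C)(C)C[C-:1]([CH:3]=[CH2:8])[N+:7](C)=[CH2:6]>>C[Si](C)(C)C[C:1]1=[CH:3][CH2:8][CH2:6][N:7]1C` lie among the labelled atoms C1, C3, C8, C6 and N7. The step drawn here, read from left to right, is a 1,5-electrocyclisation of a C-vinyl azomethine ylide. The reactant is drawn as an open chain of five atoms, running C8, C3, C1, N7, C6, with a formal negative charge on C1 and a formal positive charge on N7. Both ends of this chain are methylene carbons. C8 is the terminal carbon of the vinyl group, whose other carbon, C3, bears one hydrogen and is joined to C1. C6 is double-bonded to N7. C1 carries no hydrogen: its three neighbours are C3, N7 and the methylene carbon of a trimethylsilylmethyl group. N7 has three neighbours as well, namely C1, C6 and the carbon of a methyl group. Neither the methyl group nor the trimethylsilylmethyl group takes part in a bond change. The two chain ends join: C6-C8 forms, the one new sigma bond of the step, and no bond is lost outright. Three bonds change order in the same step. C3-C8 drops to a single bond, N7-C6 drops to a single bond, and C1-C3 rises to a double bond. The product is a neutral five-membered ring with no formal charges. C8 and C6 are now linked ring methylene carbons, C3 keeps its one hydrogen, C1 bears the trimethylsilylmethyl group, and N7 is an amine nitrogen bearing the methyl group. Geometries from B3LYP-D3(BJ)/def2-SVP; on them electronic energies in the gas phase, barriers from the reactant at its lowest located minimum. 12.2 kcal/mol at B3LYP-D3(BJ)/def2-SVP, 10.4 kcal/mol at ωB97M-V/def2-TZVP: this step's barrier moves by -1.8 kcal/mol between the two. For that change the class's median is -1.6 kcal/mol over 93 steps computed alike; eight of ten lie between -1.9 kcal/mol and -0.6 kcal/mol; this step lies inside that span. The barrier at B3LYP-D3(BJ)/def2-SVP with the class's median added came within 1.0 kcal/mol of the barrier at ωB97M-V/def2-TZVP in eight of ten or more of these steps: allow for as much on a next step of the class. This step's own sum, 10.6 kcal/mol, misses its barrier at ωB97M-V/def2-TZVP by 0.2 kcal/mol: within the allowance; without the median added the miss is 1.8 kcal/mol; this step is one of the 93 steps counted.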